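Which groups sit at the reacting atoms of `[CH:1]#[N+:5][CH2-:4].COc1ccccc1[C:7]#[C:8]C>>COc1ccccc1[C:7]1=[C:8](C)[CH:1]=[N:5][CH2:4]1`? The step drawn here, read from left to right, is a 1,3-dipolar cycloaddition of a nitrile ylide to an alkyne.

One molecule, `[CH:1]#[N+:5][CH2-:4]`, is the ylide, a chain of three heavy atoms. C1 carries a single hydrogen and is joined to N5 by a triple bond. N5 stands in the middle with a formal positive charge. C4 is a methylene end with a formal negative charge.

The other molecule, `C[C:8]#[C:7]c1ccccc1OC`, is the alkyne, and both of its triple-bonded carbons are substituted. C7 carries an aryl group: a benzene ring with a methoxy group on the ring carbon next to the point of attachment. C8 carries a methyl group.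

Which bonds are new on the product side? Two bonds form. C1-C8 is a new bond between the hydrogen-bearing end of the ylide and the methyl-bearing carbon of the alkyne. C4-C7 is a new bond between the methylene end and the aryl-bearing carbon.

Which bonds are gone? As drawn, no bond is lost outright. C7-C8 is a triple bond on the reactant side and a double bond on the product side. The triple bond from C1 to N5 is drawn as a double bond in the product, and the formal charges at N5 and C4 are gone.

What is left on the product side? It is one neutral molecule, `COc1ccccc1C1=C(C)C=NC1`, a five-membered ring holding one nitrogen.

Energies, geometries and harmonic frequencies alike come from B3LYP-D3(BJ)/def2-SVP, gas phase; in this class two molecules become one; both reaction energies are taken between the separate, relaxed molecules of the two sides, the reactant side's energy being taken off the product side's; each species counts as an ideal gas at 1 atm, 298.15 K. The electronic reaction energy of this step, -90.2 kcal/mol, becomes -70.4 kcal/mol in free energy: the correction amounts to +19.8 kcal/mol. Two molecules end as one, so free motion has turned into vibration: the entropy term alone comes to +15.4 kcal/mol; the rest of the correction, +4.4 kcal/mol, is zero-point energy and thermal enthalpy. Over all 22,021 computed steps in which two molecules become one, whatever their class, none larger than 28 non-hydrogen atoms, the corrections have their median at +18.1 kcal/mol; +16.1 kcal/mol to +19.7 kcal/mol holds four in five; for a step whose class is not counted, that gives: electronic reaction energy plus 18.1 kcal/mol, margin 2.0 kcal/mol. The margin is too narrow for some kinds of joining, though, whose correction is only about 15 kcal/mol. Set apart as this class, 296 counted steps show a median correction of +19.5 kcal/mol, with +18.7 kcal/mol to +20.5 kcal/mol for four in five; the step told here stands inside that range. The class's rule gives a further step's reaction energy in free energy as its electronic reaction energy plus 19.5 kcal/mol, give or take 1.0 kcal/mol, as far as that range reaches from the median; the margins told here describe the correction's spread, not the reaction energy's accuracy. On this step the coarser rule gives -72.1 kcal/mol against -70.4 kcal/mol computed: 1.7 kcal/mol apart, inside the coarser rule's margin of 2.0 kcal/mol. By the class's rule the estimate is -90.2 kcal/mol plus 19.5 kcal/mol, or -70.7 kcal/mol: a gap of 0.3 kcal/mol to the computed -70.4 kcal/mol, inside that rule's margin of 1.0 kcal/mol; of the two the class's rule lands nearer.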